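`CC(C)(C)[S@:5](=[O:2])[S:3][CH2:1]c1cc(F)cc(F)c1>>CC(C)(C)[S:5][OH:2].Fc1cc(F)cc([CH:1]=[S:3])c1`

`CC(C)(C)[S@@:5](=[O:2])[S:3][CH2:1]C1OCCO1>>CC(C)(C)[S:5][OH:2].C1COC([CH:1]=[S:3])O1`

Taken from left to right as drawn, each of the two reactions is a syn elimination of a thiosulfinate over five centres, giving a thiocarbonyl compound and a sulfenic acid.

A single group separates the two structures: the substituent on C1 is a 3,5-difluorophenyl ring in the 3,5-difluorophenyl member and a 1,3-dioxolan-2-yl ring in the 1,3-dioxolan-2-yl member. On the left-hand side of each reaction stands one molecule, the thiosulfinate. Its tert-butyl group is on S5, and S5 also carries O2, drawn with a double bond, and S3. S3 is joined to C1, and C1 carries H1, another hydrogen and the changed group. On the right-hand side stand two molecules: a sulfenic acid, which holds the tert-butyl group, S5, O2 and H1, and a thiocarbonyl compound, which holds C1, S3 and the changed group. The drawn changes are the same in both members. H1-O2 forms, H1-C1 breaks and S3-S5 breaks. C1-S3 rises to a double bond, and S5-O2 drops to a single bond. On the left-hand side the changed group sits on C1, an atom whose bonds change, and stands two bonds away from S5, with S3 between them. On the right-hand side it sits on C1 of the thiocarbonyl compound, the carbon atom of the carbon-sulfur double bond.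

Either member's reaction energy is a difference between the separate, relaxed molecules of the two sides: right-hand side less left-hand side; structures are not part of the comparison: reactants and products are those optimised at B3LYP-D3(BJ)/def2-SVP for both levels; the four reaction energies are electronic energies, computed for the gas phase; lower means more negative or less positive, and a lower member is named only where the two differ by more than 1.0 kcal/mol.

The 3,5-difluorophenyl member has a reaction energy of 6.6 kcal/mol at B3LYP/def2-SVP, the 1,3-dioxolan-2-yl member one of 15.0 kcal/mol: the 3,5-difluorophenyl member is lower in reaction energy by 8.4 kcal/mol.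

At B3LYP-D3(BJ)/def2-SVP, 15.4 kcal/mol is computed as the reaction energy of the 3,5-difluorophenyl member, 25.1 kcal/mol as that of the 1,3-dioxolan-2-yl member; the difference comes to 9.7 kcal/mol, and the lower value belongs to the 3,5-difluorophenyl member.

Run the 1,3-dioxolan-2-yl member's reaction forwards and the 3,5-difluorophenyl member's backwards, on paper: the energy of that exchange is the 1,3-dioxolan-2-yl member's reaction energy less the 3,5-difluorophenyl member's.

The 3,5-difluorophenyl member's reaction energy shifts by +8.8 kcal/mol between B3LYP/def2-SVP and B3LYP-D3(BJ)/def2-SVP; the 1,3-dioxolan-2-yl member's shifts by +10.1 kcal/mol; the difference between the two changes by 1.3 kcal/mol, from +8.4 kcal/mol to +9.7 kcal/mol.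

For 82 counted pairs from 64 reactions of the class, this change of level shifts a reaction energy by 7.0 kcal/mol and the difference within a pair by 0.5 kcal/mol, median sizes; in eight pairs out of ten the difference changes by at most 1.0 kcal/mol; 66 pairs can be ranked at B3LYP/def2-SVP, and at B3LYP-D3(BJ)/def2-SVP the ranking is unchanged in 62, reversed in none and lost, as too close, in 4; this pair was itself counted for the class.

Looking ahead to the next pair of this class, estimate the difference at B3LYP-D3(BJ)/def2-SVP by the one at B3LYP/def2-SVP; eight times out of ten the two lie within 1.0 kcal/mol; the ranking is kept in 62 of 66 ranked pairs; single reaction energies are shifted at least twice as much, 7.0 kcal/mol against 0.5 kcal/mol in the median; the counts compare one setting with the other and give no verdict on either level.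

For this pair the rule is off by 1.3 kcal/mol, a miss outside the 1.0 kcal/mol that covers eight pairs in ten; the 3,5-difluorophenyl member stays the lower member, at B3LYP/def2-SVP and at B3LYP-D3(BJ)/def2-SVP.

How often such an estimate holds was counted on some computed cases of the class; for further cases it may hold less often.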